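I start with the drawing. The reaction as drawn is `COc1cccc([CH2:4][CH2:9][S@+:7](C)[CH2-:8])c1>>C[S:7][CH3:8].COc1cccc([CH:4]=[CH2:9])c1`. I read the left side. There is a six-membered carbon ring. It carries a methoxy group. The side chain stands on the ring with one ring carbon between it and the methoxy group. C4 is the ring-bound carbon of that chain. C4 holds H4 and is joined to C9. C9 is bonded to the sulfur S7. S7 has a formal plus charge. S7 also bears a methyl group and C8. C8 is a methylene carbon with a formal minus charge. So plus and minus sit on neighbouring atoms, S7 and C8.

Now the right side. There are two molecules. One is the sulfide `C[S:7][CH3:8]`, with S7 between C8 and a methyl carbon. The other is the alkene `[CH2:9]=[CH:4]c1cccc(OC)c1`, with C4 and C9 as its double bond. The ring and the methoxy group stand as they did.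

I list the changes. H4-C8 forms. H4-C4 breaks. C9-S7 breaks. C4-C9 rises to a double bond. The way from C8 to C4 runs through S7 and C9. So H4 passes from C4 to C8 across that chain.

I can name the step now.

As drawn, from left to right, this step is an alpha',beta elimination of a free sulfonium ylide over five centres, the ylide carbon taking the beta hydrogen, giving an alkene and a sulfide.

I fix my terms next. Unless something else is named, an energy here is an electronic energy at B3LYP-D3(BJ)/def2-SVP in the gas phase, and a barrier is counted from the minimum at the reactant end of the path. Bond orders are Wiberg bond orders in the IAO basis.

Now I walk the path from the reactant end. Where does the transition state lie? The transition state comes at 39% of the stretch of the path in which the bonds change. Judged by how far the bond changes have come at the transition state, 32% on average (under 40% early, over 60% late), the transition state is early; the per cent of the stretch says where it lies on the way, which is another measure.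

I look at H4, between C4 and C8, and at C9-S7. 39% into the stretch of the path in which the bonds change, the electronic energy at B3LYP-D3(BJ)/def2-SVP in the gas phase stands at 8.3 kcal/mol above the minimum at the reactant end of the path; H4-C8 is 1.66 Å long (bond order 0.30), H4-C4 is 1.24 Å long (0.63), C9-S7 is 2.24 Å long (0.49). For the transition state the calculation gives an 8.3 kcal/mol barrier in electronic energy above the minimum at the reactant end of the path at B3LYP-D3(BJ)/def2-SVP in the gas phase. Beside it stands a 15.6 kcal/mol barrier in electronic energy above the minimum at the reactant end of the path at ωB97M-V/def2-TZVP//B3LYP-D3(BJ)/def2-SVP in the gas phase.

Do H4-C4 and H4-C8 change together or one after the other? Along the path H4-C4 and H4-C8 change together. At the transition state, H4-C4 and H4-C8 are about equally far along.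

Next I take H4-C8 and C9-S7 again, further down the path. 73% into the stretch of the path in which the bonds change, the electronic energy at B3LYP-D3(BJ)/def2-SVP in the gas phase stands at 20.5 kcal/mol below the minimum at the reactant end of the path; H4-C8 is 1.11 Å long (bond order 0.90), H4-C4 is 2.03 Å long (0.05), C9-S7 is 2.46 Å long (0.17). The point at 73% of that stretch is not the path's end: its energy stands 20.5 kcal/mol above the minimum at the product end of the path. The step has a reaction energy of -41.0 kcal/mol in electronic energy between the minima at the two ends of the path at B3LYP-D3(BJ)/def2-SVP in the gas phase.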